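In `CCc1cccc([C:9]#[N+:1][S-:3])c1.Br[C:5]#[CH:8]>>CCc1cccc(-[c:9]2[n:1][s:3][c:5](Br)[cH:8]2)c1`, no bond is to be broken, and the bonds to be made are C9-C8 and S3-C5. The step drawn here, read from left to right, is a 1,3-dipolar cycloaddition of a nitrile sulfide to an alkyne. The nitrile sulfide is a chain of three atoms, C9, N1 and S3, with a triple bond between C9 and N1, a formal positive charge on N1 and a formal negative charge on S3. C9 carries a benzene ring, and that ring has an ethyl group meta to C9. In the alkyne, C5 carries the bromine, C8 carries the hydrogen, and a triple bond joins the two. The new bond C9-C8 joins the aryl-bearing carbon to the hydrogen-bearing carbon of the alkyne. The new bond S3-C5 joins the sulfur to the bromine-bearing carbon. The product is a neutral five-membered ring with the atoms in the sequence S3, N1, C9, C8, C5. C9-N1 is drawn there as a double bond, and C8-C5 is drawn as a double bond too. Every structure stays as optimised in the gas phase; a solvent model changes the energy alone; all barriers rest on electronic energies from B3LYP-D3(BJ)/def2-SVP; the zero of every barrier is the separated molecules. For this step the calculation gives a barrier of 8.0 kcal/mol in the gas phase and of 10.2 kcal/mol in a conductor-like polarizable continuum model of acetonitrile: a change of +2.2 kcal/mol. Across the 413 steps counted in this class, the barrier shifts by a median of +2.5 kcal/mol, in eight of ten steps by +1.9 kcal/mol to +3.8 kcal/mol; this step is one of the counted; it lies within that span. Should a further step of the class come up, to get the barrier in the conductor-like model of acetonitrile, add 2.5 kcal/mol to the one in the gas phase; the margin that goes with the estimate is 1.3 kcal/mol (so far does the span reach from its median); such a margin leaves the continuum model's own error aside; with 1.3 kcal/mol of margin on 2.5 kcal/mol, eight cases of ten share the sign of the shift, while its size runs from +1.9 kcal/mol to +3.8 kcal/mol. Worked through for this step, 8.0 kcal/mol plus 2.5 kcal/mol equals 10.5 kcal/mol, while the conductor-like model of acetonitrile gives 10.2 kcal/mol, and that leaves 0.3 kcal/mol, inside the margin; the barrier in the gas phase, left as it is, lies 2.2 kcal/mol from the value computed in the conductor-like model of acetonitrile.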